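`COC(=O)[C@]1(SC)C[C@@:3]2(C)[N:6]=[CH:7][C@@H:1]1[N:8]=[N:2]2`

C3-N2 and N8-C1 are the two bonds to find in this reaction as drawn: `COC(=O)[C@]1(SC)C[C@@:3]2(C)[N:6]=[CH:7][C@@H:1]1[N:8]=[N:2]2>>COC(=O)[C@]1(SC)C[C:3](C)=[N:6][CH:7]=[CH:1]1.[N:8]#[N:2]`. As drawn, from left to right, this step is a retro-Diels-Alder loss of dinitrogen from the bicyclic adduct of an azine and an alkene.

What happens to those two bonds? Look at the left of the arrow, and you see one molecule, a bicycle. C3 and C1 are its bridgeheads, and three bridges of two atoms each run between them. One bridge is N2 and N8, joined by a double bond. A second is N6 and C7, also joined by a double bond. The third is the carbon bridge, a methylene carbon and a quaternary carbon. Now C3-N2 breaks, and N8-C1 breaks, and you see that the nitrogen bridge is cut out at both of its ends.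

Which bond is made between atoms that were apart? None. Every new feature on the right of the arrow comes from bonds that were already there. N2-N8 rises to a triple bond, and those two nitrogens leave as dinitrogen, the second product. What becomes of the rest? C3-N6 rises to a double bond, C7-N6 drops to a single bond, and C1-C7 rises to a double bond.

Count the ring atoms of the main product: C3, N6, C7, C1, the quaternary carbon and the methylene carbon make six. Of the three bridges, two remain as this ring, and one nitrogen now stands in it.

What do the reacting atoms carry? C3 bears a methyl group, and its neighbour on the carbon bridge is the methylene carbon. C1 bears one hydrogen, and its neighbour on the carbon bridge is the quaternary carbon. That quaternary carbon carries a methyl ester group and a methylthio group, and the methylene carbon separates it from C3. C7 bears one hydrogen. N6 bears no group at all and is linked to C3 and C7 alone. You can now picture the nitrogen bridge in the reactant: C3 with its methyl group at one end, C1 with its hydrogen at the other.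

How far a bond has come means the share that it has made of its change in Wiberg bond order between the path's two ends; energies are electronic, at B3LYP-D3(BJ)/def2-SVP, in the gas phase, counted from the minimum at the reactant end of the path. The barrier comes to 5.8 kcal/mol, the reaction energy to -38.9 kcal/mol. The saddle point in numbers: C3-N2 1.77 Å (bond order 0.61) and N8-C1 1.83 Å (bond order 0.58). There the two breaking bonds have come 36% of their way on the mean; in its class, 376 steps computed alike, the median is 39% and eight of ten lie between 36% and 42%: this step lies at the lower edge of that span, within a point of its end. These steps split at their median reaction energy, -35.3 kcal/mol: the more downhill half has its saddle points at a median of 38%, the other half at 39%: within a point of each other: in this class the two halves do not part; this step is of the more downhill half. Its class beside two others computed alike, in the order of their median reaction energies; each gives that median and the median of how far the bonds have come at the saddle points: this step's own class, 376 steps: -35.3 kcal/mol, 39%; 198 steps of the kind a transfer of two hydrogens from formic acid to a carbonyl group, drawn as one step: -17.6 kcal/mol, 42%; 46 steps of the kind a five-centre loss of nitrous acid from a nitroalkane: +17.8 kcal/mol, 61%. A next step of this step's class has 3 points to allow for around the class's median: eight of ten or more of its steps keep within that.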